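`O=C(C(F)(F)F)[C:6]1=[CH:2][CH2:8][CH2:1]1>>O=C(C(F)(F)F)[C:6]([CH:2]=[CH2:8])=[CH2:1]`

`N#Cc1cccc([C:6]2=[CH:2][CH2:8][CH2:1]2)c1>>N#Cc1cccc([C:6]([CH:2]=[CH2:8])=[CH2:1])c1`

The pair shown is made of two reactions of a single class: from left to right as drawn, an electrocyclic ring opening of a cyclobutene each time.

The two drawings differ at a single place, the group on C6: the trifluoroacetyl member carries a trifluoroacetyl group there, joined through its carbonyl carbon, and the 3-cyanophenyl member carries a 3-cyanophenyl group, joined through a carbon of its benzene ring. Each left-hand side is a cyclobutene, a four-membered carbon ring with one double bond in it. In both members the ring runs C6, C2, C8, C1, and the double bond lies between C2 and C6. On each right-hand side the ring is gone and an open-chain diene stands in its place, with C1 and C8 as its two methylene ends. C8-C1 breaks. C8-C2 rises to a double bond, C6-C1 rises to a double bond, and C2-C6 drops to a single bond. The changed group stands on C6 on both sides, directly on an atom whose bonds change. In the trifluoroacetyl member the trifluoromethyl group sits on the carbonyl carbon, next to C6. In the 3-cyanophenyl member the cyano group sits on a meta carbon of the benzene ring, away from every atom whose bonds change.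

Two reaction energies within 1.0 kcal/mol of each other are too close to call; otherwise the more negative one is named as the lower; right-hand side less left-hand side, taken between the reactant and the product, each at its lowest located minimum: that is either member's reaction energy; the same structures, those optimised in the gas phase, are used in both media; the four reaction energies are electronic energies, computed at B3LYP-D3(BJ)/def2-SVP.

In the gas phase, -4.3 kcal/mol is computed as the reaction energy of the trifluoroacetyl member, -5.9 kcal/mol as that of the 3-cyanophenyl member; the 3-cyanophenyl member's reaction energy is the lower of the two, by 1.6 kcal/mol.

In a conductor-like polarizable continuum model of toluene the trifluoroacetyl member shows a reaction energy of -4.1 kcal/mol, the 3-cyanophenyl member one of -6.1 kcal/mol, so that the 3-cyanophenyl member lies 2.0 kcal/mol lower.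

On paper, the 3-cyanophenyl member's reaction forwards and the trifluoroacetyl member's backwards add up to an exchange, whose energy is the 3-cyanophenyl member's reaction energy less the trifluoroacetyl member's.

The trifluoroacetyl member's reaction energy shifts by +0.2 kcal/mol between the gas phase and the conductor-like model of toluene; the 3-cyanophenyl member's shifts by -0.2 kcal/mol; the difference reads -1.6 kcal/mol in the gas phase and -2.0 kcal/mol in the conductor-like model of toluene and so changes by 0.4 kcal/mol.

The count for this class covers 177 pairs built from 120 reactions: a reaction energy shifts by 0.4 kcal/mol in the median, a difference by 0.2 kcal/mol (sizes only); eight in ten differences change by 0.4 kcal/mol at most; of 114 pairs with a lower member in the gas phase, that member is still the lower in the conductor-like model of toluene in 108, the other one in none, and the call is too close in 6; that count includes this pair.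

For one more pair from the class, the difference in the gas phase serves as the estimate in the conductor-like model of toluene, to within 0.4 kcal/mol eight times out of ten; of the 114 ranked pairs the ranking survives in 108; the 0.2 kcal/mol of a difference compares with 0.4 kcal/mol for a reaction energy on its own: at least double; the accuracy of the continuum model is not what these counts test.

Held against that rule, this pair's difference changes by 0.4 kcal/mol, within the rule's 0.4 kcal/mol; the 3-cyanophenyl member stays the lower member, in the gas phase and in the conductor-like model of toluene.

How often such an estimate holds was counted on some computed cases of the class; for further cases it may hold less often.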